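Student: If I quote a barrier for this rearrangement, how much does the number depend on the level named beside it?

Tutor: Let us start with the molecule itself, `C=[C:6](C)[O:3][NH:1][N:7]=[O:2]`. C6 is the inner carbon of an alkene: it carries a methyl group, a double bond to a terminal methylene group, and a single bond to the oxygen O3. O3 is bonded to N1, which bears one hydrogen. N1 is in turn bonded to N7, and N7 holds a double bond to O2. The chain from C6 therefore runs through O3 and N1 to N7.

Now the product, `C=[C:6](C)[N+:7](=[O:2])[NH:1][O-:3]`. The carbon C6 keeps its methyl group and its methylene group, but it now sits on N7. The bond C6-N7 forms and the bond C6-O3 breaks. As drawn, N7 carries a positive formal charge and O3, now bonded to N1 alone, a negative one. The propenyl group moves along the chain from O3 to N7, and N1 with its hydrogen stays between them. At the saddle point the reacting atoms form a ring of four atoms.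

The saddle point and the minima on both sides of it were optimised at B3LYP-D3(BJ)/def2-SVP, and every other level is a single point on those same structures. Two questions are open. How high is the climb from the reactant minimum at each level? How large is the energy difference between the two ends of the path?

One convention before any energy: what follows is electronic energy at B3LYP-D3(BJ)/def2-SVP in the gas phase wherever nothing else is named, with each barrier counted from the minimum at the reactant end of the path.

For the barriers, with the saddle point and the minima on both sides kept as optimised at B3LYP-D3(BJ)/def2-SVP, the barrier in electronic energy above the minimum at the reactant end of the path in the gas phase comes to 49.1 kcal/mol at B3LYP-D3(BJ)/def2-SVP, 50.0 kcal/mol at B3LYP/def2-SVP, 57.4 kcal/mol at M06-2X/def2-TZVP and 55.2 kcal/mol at ωB97M-V/def2-TZVP.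

The reaction energies come next, in the same order of levels. The level of the geometry gives a reaction energy of 5.0 kcal/mol in electronic energy between the minima at the two ends of the path at B3LYP-D3(BJ)/def2-SVP in the gas phase. Leaving the correction term out of the name, we find a reaction energy of 5.9 kcal/mol in electronic energy between the minima at the two ends of the path at B3LYP/def2-SVP//B3LYP-D3(BJ)/def2-SVP in the gas phase. The third level yields a reaction energy of 13.3 kcal/mol in electronic energy between the minima at the two ends of the path at M06-2X/def2-TZVP//B3LYP-D3(BJ)/def2-SVP in the gas phase. The fourth returns a reaction energy of 14.4 kcal/mol in electronic energy between the minima at the two ends of the path at ωB97M-V/def2-TZVP//B3LYP-D3(BJ)/def2-SVP in the gas phase.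

Now to your question proper, the shifts of the barrier against the level of the geometry, one level at a time. To begin, in electronic energy in the gas phase, the change from B3LYP-D3(BJ)/def2-SVP to B3LYP/def2-SVP//B3LYP-D3(BJ)/def2-SVP moves the barrier, counted from the minimum at the reactant end of the path, by 0.9 kcal/mol, which counts as about the same. Next, in electronic energy in the gas phase, the change from B3LYP-D3(BJ)/def2-SVP to M06-2X/def2-TZVP//B3LYP-D3(BJ)/def2-SVP raises the barrier, counted from the minimum at the reactant end of the path, by 8.3 kcal/mol. Finally, in electronic energy in the gas phase, the change from B3LYP-D3(BJ)/def2-SVP to ωB97M-V/def2-TZVP//B3LYP-D3(BJ)/def2-SVP raises the barrier, counted from the minimum at the reactant end of the path, by 6.1 kcal/mol.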